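The forecaster could see the drawn structures and the two bonds that change; it could see no number of the calculation. What stands on the page?

The reaction as drawn is `COCCN(C(=O)[CH2:9][Cl:5])C(=C(C)C)c1ccc(C)cc1C.OCC[S-:1]>>COCCN(C(=O)[CH2:9][S:1]CCO)C(=C(C)C)c1ccc(C)cc1C.[Cl-:5]`.

As drawn, from left to right, this step is a displacement of chloride from a chloroacetamide by a thiolate.

In the substrate, C9 is a methylene carbon that carries Cl5 and is bonded to the amide carbonyl carbon. The amide nitrogen also carries a methoxyethyl chain and an alkene carbon, which bears a dimethylphenyl ring. S1 carries the formal negative charge of the hydroxyethanethiolate, whose other end is a hydroxyl group. C9-S1 forms and C9-Cl5 breaks.

How high should the barrier be? The forecaster expected the adjacent amide carbonyl to speed the step by helping to spread the negative charge. It reasoned that the thiolate would be a strong nucleophile and chloride a decent leaving group. It also expected the two partners to be rather firmly bound to each other before reaction, and that the anion's hydroxyl group would weaken the nucleophile somewhat. The forecaster judged that these last two effects would hold the barrier up.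

How long should the two changing bonds be at the transition state? The forecaster expected the step to release energy. It reasoned that C9-S1 would then remain long, compared with its length in the product. It expected C9-Cl5 to be stretched from its length in the reactant.

How high is the barrier in the calculation? Behind the numbers is a neural network potential, OrbMol v2, built to match ωB97M-V/def2-TZVPD; only one starting conformer was followed. Unless something else is named, barriers are counted from the complex of the two partners and given in free energy (low modes after Grimme, 1 atm), in the gas phase, from OrbMol v2. The calculation finds a 7.1 kcal/mol barrier. The blind forecast of 11.0 kcal/mol for the barrier came out 3.9 kcal/mol too high.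

The charges are GFN2-xTB charges and the bond orders are of Wiberg's kind from GFN2-xTB, on the potential's geometries. Which way does charge move between the two partners at the transition state? The hydroxyethanethiolate has given up charge at the transition state, and the substrate has taken up charge at the transition state.

What does the saddle point say about the bond to sulfur? The optimised structure has a C9-S1 bond order of 0.38 at the transition state. For the same pair of atoms, the computed lengths are C9-S1 at 1.82 Å at the product end of the path and C9-S1 at 2.50 Å at the transition state. The forecast of 2.55 Å for C9-S1 came out 0.05 Å too long, which counts as a hit.

And the bond to chlorine? Here the saddle point carries a C9-Cl5 bond order of 0.48. The geometries give C9-Cl5 at 1.82 Å at the reactant end of the path and C9-Cl5 at 2.19 Å at the transition state. The forecast of 2.25 Å for C9-Cl5 came out 0.06 Å too long, which counts as a hit.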